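`C[N+:2]([B-:1](F)(F)[CH2:6][C:7](c1ccncc1)=[CH2:9])=[CH2:5]`

The ring that matters has six atoms: B1, N2, C5, C9, C7 and C6. Here is the step as drawn: `C[N+:2]([B-:1](F)(F)[CH2:6][C:7](c1ccncc1)=[CH2:9])=[CH2:5]>>C[N:2]([B:1](F)F)[CH2:5][CH2:9][C:7](c1ccncc1)=[CH2:6]`. As drawn, from left to right, this step is a transfer of the allyl group from boron to the imine carbon within the adduct of an allylborane with an imine, over a ring of six, giving an aminoborane.

I read the bonds off the drawing. C9-C5 forms. C6-B1 breaks. So one carbon-carbon bond is new and one carbon-boron bond is lost. C7-C6 gains double-bond character. C9-C7 drops to a single bond. N2-C5 drops to a single bond as well. The line between B1 and N2 is drawn single on both sides, so the drawing alone tells me nothing about it.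

Now the groups. B1 carries two fluorines. N2 carries a methyl group. C7 carries a pyridyl ring. C5 and C9 are both methylene ends. On the left, nitrogen is positive and boron is negative. On the right, neither atom has a formal charge.

I fix my terms now. Charges are IAO charges and bond orders are Wiberg bond orders in the IAO basis, at B3LYP-D3(BJ)/def2-SVP.

My questions are plain. How far apart are C9 and C5 at the saddle point? How much has the bond to boron stretched? Which bond has come further? How high is the climb, and where does it end?

I take the bond to boron in the starting structure. It has C6-B1 measuring 1.65 Å at the reactant end of the path. The saddle point has lengths of 2.10 Å for C9-C5 and 1.77 Å for C6-B1 at the transition state. Its six ring atoms take a chair shape. The two bonds carry orders here too: C9-C5 with a bond order of 0.43 and C6-B1 with a bond order of 0.64.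

Which one has come further? At the transition state, C9-C5 is further along than C6-B1. C9-C5 has covered 41% of the way to its product bond order at the transition state, and C6-B1 has covered 24% of the way to its product bond order. Along the path C6-B1 lags behind C9-C5.

Next, the rest of the ring. The saddle point has C7-C6 with a bond order of 1.22 at the transition state, C9-C7 with a bond order of 1.44 and N2-C5 with a bond order of 1.43. The boron-nitrogen link shows B1-N2 with a bond order of 0.83.

Where on the path am I? The two forming and breaking bonds have made 33% of their change in bond order on average, and the saddle point is early. Is there an intermediate stop on the way? Along the path the bonds change in one stage.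

Now the climb. What follows is electronic energy at PBE0-D3(BJ)/def2-TZVP on geometries from B3LYP-D3(BJ)/def2-SVP in the gas phase, with each barrier counted from the reactant at its lowest located minimum, wherever nothing else is named. The calculation gives a 3.6 kcal/mol barrier above the reactant at its lowest located minimum, in electronic energy at PBE0-D3(BJ)/def2-TZVP//B3LYP-D3(BJ)/def2-SVP in the gas phase.

What does a surrounding continuum do to that climb? The barrier, counted from the reactant at its lowest located minimum, rises by 2.3 kcal/mol on the way from the gas phase into the SMD (solvation model based on density) continuum model of acetonitrile, at B3LYP-D3(BJ)/def2-SVP, in electronic energy.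

Last, the far end of the step. The product has C9-C5 measuring 1.55 Å at the product end of the path. The step closes with a -24.7 kcal/mol reaction energy between the reactant and the product, each at its lowest located minimum, in electronic energy at PBE0-D3(BJ)/def2-TZVP//B3LYP-D3(BJ)/def2-SVP in the gas phase.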